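Let me read the drawing before anything else. One molecule is `Cl[C:6]#[N+:7][N-:2]c1ccccc1` in the chloro member and `[CH:6]#[N+:7][N-:2]c1ccccc1` in the hydrogen member. The other is the ketone `[O:9]=[C:3]1CCC1` in both, with its carbonyl group on a four-membered ring. I label the chain. C6 is triple-bonded to N7. N7 carries a formal positive charge and N2 a formal negative one. N2 holds the phenyl ring. C6 holds the group that varies: chlorine or hydrogen. In the ketone, C3 is the carbonyl carbon and O9 its oxygen.

Three reacting atoms come from one molecule: C6, N7, N2. Two come from the other: C3, O9. C6-O9 forms and N2-C3 forms, and a five-membered ring closes. O9-C3 drops to a single bond, and C6-N7 drops to a double bond. The varied group therefore sits directly on an atom that gains a bond. Everything else in the two reactions is identical.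

I have four questions. What does the swap do to the barrier? Does the bond at C6 run ahead of the bond at C3, in either member? What happens to the charge on the carbon that holds the group? Where does each reaction end?

The barrier comes first, and for that I need energies. What follows is electronic energy at ωB97M-V/def2-TZVP on geometries from B3LYP-D3(BJ)/def2-SVP in the gas phase wherever nothing else is named, with each barrier counted from the separated molecules. I put chlorine on C6 in place of hydrogen, and going from the hydrogen member to the chloro member lowers the barrier in electronic energy above the separated molecules at ωB97M-V/def2-TZVP//B3LYP-D3(BJ)/def2-SVP in the gas phase by 1.7 kcal/mol, from 8.3 kcal/mol to 6.6 kcal/mol.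

Now the transition states, one member at a time. The charges are IAO charges and the bond orders are of Wiberg's kind, in the IAO basis, at B3LYP-D3(BJ)/def2-SVP. I take C6-O9, the bond on the changed atom, and set it beside N2-C3. Has one of them come further? In the calculation, C6-O9 and N2-C3 are about equally far along at the transition state of the hydrogen member. With chlorine in place, C6-O9 and N2-C3 are about equally far along at the transition state of the chloro member.

Where on the path do these saddle points sit? The transition state is early in both members. I check the other atoms of the ketone and the overall progress next. The two members are about the same in the mean share of their change in bond order that the two forming bonds have made, the charge on O9, the charge on C3 and the synchronicity, all at the transition state.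

I turn to the changed atom itself. On C6, the carbon that holds the varied group, the charge on C6 at the transition state of the hydrogen member, 0.01 e, is more negative than that at the transition state of the chloro member, 0.06 e. What about the other end of the chain, the nitrogen with the phenyl ring? The calculation shows N2 with a charge of -0.24 e at the transition state of the hydrogen member, beside N2 with a charge of -0.22 e at the transition state of the chloro member.

Now the ends of the two reactions. The products are `Cl[C:6]1=[N:7][N:2](c2ccccc2)[C:3]2(CCC2)[O:9]1` and `[CH:6]1=[N:7][N:2](c2ccccc2)[C:3]2(CCC2)[O:9]1`, each with the new five-membered ring joined to the four-membered ring at C3. How do the two reaction energies stand? Here, the reaction energy in electronic energy between the separate, relaxed molecules of the two sides at ωB97M-V/def2-TZVP//B3LYP-D3(BJ)/def2-SVP in the gas phase for the hydrogen member, -53.1 kcal/mol, is higher than that for the chloro member, -57.8 kcal/mol.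

I finish on the barriers once again: the barrier in electronic energy above the separated molecules at B3LYP-D3(BJ)/def2-SVP in the gas phase for the chloro member, 3.5 kcal/mol, is lower than that for the hydrogen member, 5.8 kcal/mol.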